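A: What has to happen to the bonds in `Cl[C:5][CH2:1]C1CCC1>>Cl/[CH:5]=[CH:1]\C1CCC1`?

B: H1-C5 has to be made and H1-C1 has to be broken. The step drawn here, read from left to right, is a 1,2-shift of hydrogen in a singlet carbene. On the left stands a carbene: C5 carries the chlorine atom and C1 and has no hydrogen at all, so it has two bonds. C1 is a methylene carbon holding H1, a second hydrogen and a cyclobutyl group. The ring of that group has four carbon atoms. On the right stands a chloroalkene. H1 passes from C1 to C5, and C1-C5 rises to a double bond. C5 now bears the chlorine atom and the former H1, and C1 bears the cyclobutyl group and the remaining hydrogen. As drawn, the chlorine atom and the cyclobutyl group stand on the same side of the double bond.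

One set of geometries, optimised at B3LYP-D3(BJ)/def2-SVP, serves both levels; a reaction energy is the difference between the reactant and the product, each at its lowest located minimum; the comparison is of electronic energies in the gas phase. For this step the calculation gives a reaction energy of -61.5 kcal/mol at M06-2X/def2-TZVP and of -59.1 kcal/mol at ωB97M-V/def2-TZVP; that is a shift of +2.4 kcal/mol. Among the 117 steps counted for this class, the median shift is +2.5 kcal/mol, with eight of ten between +1.8 kcal/mol and +3.1 kcal/mol; this step, one of those counted, lies inside that span. As to a further step of the class, its reaction energy at M06-2X/def2-TZVP plus 2.5 kcal/mol stands for the one at ωB97M-V/def2-TZVP, give or take 0.7 kcal/mol (how far the span above reaches from its median); what the margin covers is the shift's spread among the counted steps, not the error of either level. On this step: -61.5 kcal/mol plus 2.5 kcal/mol gives -59.0 kcal/mol; the value computed at ωB97M-V/def2-TZVP is -59.1 kcal/mol; the difference, 0.1 kcal/mol, is inside the margin.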